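`C[S@:4](=O)[O:6][CH2:2][C:5]#[C:7]c1ccccc1>>C[S@:4](=O)(=[O:6])[C:7](c1ccccc1)=[C:5]=[CH2:2]`

`COc1ccc([C:7]#[C:5][CH2:2][O:6][S@:4](C)=O)cc1>>COc1ccc([C:7](=[C:5]=[CH2:2])[S@@:4](C)(=O)=[O:6])cc1`

Read from left to right, both reactions drawn here are of one class: each is a [2,3] rearrangement of a propargyl sulfinate to an allenyl sulfone.

In the phenyl member and the 4-methoxyphenyl member alike, the reacting chain is built in one way. Sulfur S4 carries a methyl group and a doubly bonded oxygen atom, and a second oxygen atom, O6, joins it by a single bond to the methylene carbon C2. C2 is bonded to the alkyne carbon C5, and C5 is triply bonded to C7. In both reactions the C7-S4 bond forms and the C2-O6 bond breaks. As drawn, C7-C5 is a triple bond in the reactant and a double bond in the product, C5-C2 rises to a double bond, and O6-S4 rises to a double bond. At the transition state the reacting atoms S4, O6, C2, C5 and C7 form a ring of five atoms. The one changed group is the aromatic ring on C7, an atom that gains a bond. In the phenyl member this ring is unsubstituted. In the 4-methoxyphenyl member it bears a methoxy group opposite the ring carbon bonded to C7, so the methoxy group itself sits further off from the reacting atoms. The product of each member is an allene, with the terminal methylene carbon C2 at one end and, at the other, C7 carrying the aromatic ring and the methyl sulfone group.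

A gap is called only where it is larger than 1.0 kcal/mol; a barrier means, for both members, the height above the reactant at its lowest located minimum; the level B3LYP-D3(BJ)/def2-SVP and the gas phase apply to every barrier here; each structure is optimised at B3LYP-D3(BJ)/def2-SVP, and the harmonic frequencies are computed on it at the same level; for the free energies every molecule counts as an ideal gas at 1 atm and 298.15 K.

In electronic energy the barrier is 34.0 kcal/mol for the phenyl member and 34.4 kcal/mol for the 4-methoxyphenyl member; at 0.4 kcal/mol apart the two are too close to call.

The phenyl member's barrier stands at 35.6 kcal/mol and the 4-methoxyphenyl member's at 34.4 kcal/mol in free energy; between the two lies a gap of 1.2 kcal/mol, the 4-methoxyphenyl member being the lower.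

The barriers move by +1.6 kcal/mol for the phenyl member and by 0.0 kcal/mol for the 4-methoxyphenyl member between electronic energy and free energy; with its sign, as the 4-methoxyphenyl member's barrier less the phenyl member's, the gap reads +0.4 kcal/mol and then -1.2 kcal/mol: a move of 1.6 kcal/mol.

Over 39 counted pairs, made of 33 reactions of this class, 1.1 kcal/mol is the median size of a barrier's move and 0.5 kcal/mol that of a gap's; eight of ten gaps move by 1.6 kcal/mol or less; among the 13 pairs with a called gap in electronic energy the order is the same in free energy for 10, the other way round for none and too close to call for 3; this pair is among those counted.

Where a further pair of the class comes in, the gap in electronic energy stands for the gap in free energy, give or take 1.6 kcal/mol in eight cases of ten; the barriers themselves move at least twice as far: 1.1 kcal/mol in the median against 0.5 kcal/mol; these numbers are on the change of the kind of energy alone, not on how true the harmonic treatment is.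

Worked on this pair: a move of 1.6 kcal/mol, within the allowance of 1.6 kcal/mol; the order of the two is too close to call in electronic energy and called in free energy, with the 4-methoxyphenyl member the lower.

How often such an estimate holds was counted on some computed cases of the class; for further cases it may hold less often.

Oxidised sulfur needs a larger basis than def2-SVP. On the same geometries the more reliable ωB97M-V/def2-TZVP gives electronic barriers of 28.6 kcal/mol for the phenyl member and 34.9 kcal/mol for the 4-methoxyphenyl member. By those values the phenyl member has the lower barrier. In free energy, by the same corrections as above, they become 30.2 kcal/mol for the phenyl member and 34.9 kcal/mol for the 4-methoxyphenyl member, so there the phenyl member has the lower barrier, the reverse of the order found above.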